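In `O=[N+]([O-])[C@H]1C[C@H:8]2[C:9](=O)[O:3][C@@H:6]1[CH:2]=[CH:5]2>>O=[C:9]=[O:3].O=[N+]([O-])[C@H]1C[CH:8]=[CH:5][CH:2]=[CH:6]1` the bonds to break are C8-C9 and C6-O3, and no two atoms that start apart end up bonded. The step drawn here, read from left to right, is a retro-Diels-Alder loss of carbon dioxide from the bicyclic adduct of a 2-pyrone and an alkene. The reactant is a bicyclic lactone with two bridgehead carbons, C8 and C6, each carrying one hydrogen. Three bridges link them: C9 and O3 of the lactone, with a carbonyl oxygen on C9; the alkene carbons C5 and C2; and a saturated pair of carbons, a methylene group beside C8 and a carbon bearing the nitro group and one hydrogen beside C6. C8-C9 joins the carbonyl carbon to one bridgehead, and C6-O3 joins the ring oxygen to the other. With both broken, the lactone bridge leaves as carbon dioxide, C9 with its two oxygens, and O3-C9 rises to a double bond. Six carbons remain as one ring, a cyclohexadiene. In that ring C8-C5 rises to a double bond, C2-C6 rises to a double bond, and C5-C2 drops to a single bond. The comparison is of electronic energies in the gas phase; both levels are run on one set of geometries, from B3LYP-D3(BJ)/def2-SVP; a reaction energy is the difference between the separate, relaxed molecules of the two sides. This step's reaction energy reads -6.4 kcal/mol at B3LYP-D3(BJ)/def2-SVP and -4.3 kcal/mol at ωB97M-V/def2-TZVP, a shift of +2.1 kcal/mol. Among the 384 steps counted for this class, the shift has a median of +1.5 kcal/mol, eight of ten from +0.7 kcal/mol to +2.7 kcal/mol; this step is among those counted and lies inside that span. On a further step of the class, the class's rule gives its reaction energy at ωB97M-V/def2-TZVP as the one at B3LYP-D3(BJ)/def2-SVP plus 1.5 kcal/mol; the margin is 1.2 kcal/mol, as far as that span reaches from the median; what the margin covers is the shift's spread among the counted steps, not the error of either level. On this step: -6.4 kcal/mol plus 1.5 kcal/mol gives -4.9 kcal/mol; the calculation at ωB97M-V/def2-TZVP has -4.3 kcal/mol, 0.6 kcal/mol away, inside the margin.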